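`Fc1ccccc1[C:4]#[N+:6][O-:3].C[C:9]#[CH:8]>>C[c:9]1[o:3][n:6][c:4](-c2ccccc2F)[cH:8]1`

`Fc1ccccc1[C:4]#[N+:6][O-:3].FC(F)(F)[C:9]#[CH:8]>>Fc1ccccc1-[c:4]1[n:6][o:3][c:9](C(F)(F)F)[cH:8]1`

Read from left to right, both reactions drawn here are of one class: each is a 1,3-dipolar cycloaddition of a nitrile oxide to an alkyne.

Both reactions start from one and the same nitrile oxide. Its three-atom chain runs from O3, which carries the formal negative charge, through N6, which carries the formal positive charge, to C4, and a triple bond joins N6 to C4. C4 is attached to a six-membered benzene ring, and a fluorine sits on the ring carbon next to the point of attachment. The partner in each case is a terminal alkyne: a triple bond joins C8, which carries a hydrogen, to C9, which carries the substituent. In the methyl member and the trifluoromethyl member alike, two new bonds form, C4-C8 and O3-C9. No bond breaks as drawn: C4-N6 and C8-C9 each drop from a triple to a double bond, and O3 and N6 stay bonded to each other. The one change between the two reactions is the group on C9: the methyl member has a methyl group there, the trifluoromethyl member a trifluoromethyl group. C9 is itself an atom that gains a bond, and the group sits directly on it. Each product is an isoxazole, a five-membered ring of O3, N6, C4, C8 and C9, with the fluorophenyl ring on C4, a hydrogen on C8 and the varied group on C9, next to O3.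

A gap is called only where it is larger than 1.0 kcal/mol; the geometries come from B3LYP-D3(BJ)/def2-SVP for both levels; the zero of both barriers is the separated molecules; all barriers here are electronic energies in the gas phase. At B3LYP-D3(BJ)/def2-SVP the barrier is 10.9 kcal/mol for the methyl member and 8.3 kcal/mol for the trifluoromethyl member, a gap of 2.6 kcal/mol with the trifluoromethyl member as the lower. At ωB97M-V/def2-TZVP the calculation gives 14.8 kcal/mol for the methyl member and 12.7 kcal/mol for the trifluoromethyl member: the trifluoromethyl member has the lower barrier, by 2.1 kcal/mol. The methyl member's barrier moves by +3.9 kcal/mol from B3LYP-D3(BJ)/def2-SVP to ωB97M-V/def2-TZVP, the trifluoromethyl member's by +4.4 kcal/mol; taken as the trifluoromethyl member's barrier less the methyl member's, the gap is -2.6 kcal/mol at B3LYP-D3(BJ)/def2-SVP and -2.1 kcal/mol at ωB97M-V/def2-TZVP, a move of 0.5 kcal/mol. Over 342 counted pairs, made of 234 reactions of this class, the median size of a barrier's move is 4.2 kcal/mol, that of a gap's move 0.3 kcal/mol; 0.9 kcal/mol or less is the move of eight gaps in ten; 180 of the pairs have a gap that is called at B3LYP-D3(BJ)/def2-SVP: at ωB97M-V/def2-TZVP the order is kept in 155 of these, turned round in none and too close to call in 25; this pair is one of those counted. For a further pair of this class, the gap at ωB97M-V/def2-TZVP is estimated as the gap at B3LYP-D3(BJ)/def2-SVP, plus or minus 0.9 kcal/mol in eight cases of ten; against a gap's 0.3 kcal/mol, a barrier's own median move is 4.2 kcal/mol: twice as much or more; these numbers leave aside how near either level comes to the truth. This pair's gap moves by 0.5 kcal/mol, within the allowance of 0.9 kcal/mol; the order of the two holds, with the trifluoromethyl member the lower at B3LYP-D3(BJ)/def2-SVP as at ωB97M-V/def2-TZVP.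

How often such an estimate holds was counted on some computed cases of the class; for further cases it may hold less often.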